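`CC[C:4](=[O:9])/[C:8](c1cccnc1)=[C:6](/C)[O:2][SiH3:5]`

Let us put one position on the board: C8, the carbon between C4 and C6. That is where the members differ, and we try four groups there: 3-pyridyl, 2-furyl, 4-pyridyl and 2-pyridyl. We write out the 3-pyridyl member in full: `CC[C:4](=[O:9])/[C:8](c1cccnc1)=[C:6](/C)[O:2][SiH3:5]>>CC/[C:4]([O:9][SiH3:5])=[C:8](\c1cccnc1)[C:6](C)=[O:2]`.

Now let us follow the silyl group around the drawing. It starts on O2 and it ends on O9. In all four members the O9-Si5 bond forms and the O2-Si5 bond breaks. The carbon chain between the two oxygens answers in the same step: C4-C8 rises to a double bond, C6-O2 rises to a double bond, O9-C4 drops to a single bond, and C8-C6 drops to a single bond. What was a carbonyl oxygen at O9 now holds silicon, and what held silicon at O2 is now a carbonyl oxygen.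

Where does the varied ring stand relative to all this? It is bonded to C8, the atom midway along the path O9, C4, C8, C6, O2, and in the drawing it touches neither oxygen nor silicon.

We can sort the rings in two ways. By ring, the 2-furyl reactant, `CC[C:4](=[O:9])/[C:8](=[C:6](/C)[O:2][SiH3:5])c1ccco1`, stands alone with a five-membered ring that holds an oxygen, while the three pyridyl reactants, among them `CC[C:4](=[O:9])/[C:8](=[C:6](/C)[O:2][SiH3:5])c1ccccn1` and `CC[C:4](=[O:9])/[C:8](=[C:6](/C)[O:2][SiH3:5])c1ccncc1`, have a six-membered ring that holds one nitrogen. By the place of that ring oxygen or nitrogen, the 2-furyl and 2-pyridyl groups belong together: in both, it is bonded directly to the ring carbon attached to C8. In the 3-pyridyl group one ring carbon stands between them, and in the 4-pyridyl group two ring carbons do, on either way around the ring.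

Two questions are open, then. How high is the barrier to this silyl shift in each member? And which other quantity changes from member to member along with it?

We need the convention for the energies on the board: energies are given in electronic energy at ωB97M-V/def2-TZVP//B3LYP-D3(BJ)/def2-SVP in the gas phase, unless something else is named, and a barrier is counted from the reactant at its lowest located minimum. Across the series, in rising order of the barrier in electronic energy above the reactant at its lowest located minimum at ωB97M-V/def2-TZVP//B3LYP-D3(BJ)/def2-SVP in the gas phase: the 2-furyl member, 3.6 kcal/mol; the 2-pyridyl member, 4.9 kcal/mol, and the 3-pyridyl member, 4.9 kcal/mol, and the 4-pyridyl member, 5.1 kcal/mol, about the same. The spread comes out as a range of 1.5 kcal/mol between the lowest and the highest value of the barrier in electronic energy above the reactant at its lowest located minimum at ωB97M-V/def2-TZVP//B3LYP-D3(BJ)/def2-SVP in the gas phase in the series.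

Now the energy of the whole step, from reactant to product. Here, in rising order of the reaction energy in electronic energy between the separate, relaxed molecules of the two sides at ωB97M-V/def2-TZVP//B3LYP-D3(BJ)/def2-SVP in the gas phase: the 2-furyl member, -0.1 kcal/mol, and the 2-pyridyl member, 0.0 kcal/mol, and the 4-pyridyl member, 0.1 kcal/mol, and the 3-pyridyl member, 0.2 kcal/mol, about the same.

Next we look inside the transition state, and for that we fix our terms: the charges are IAO charges and the bond orders are of Wiberg's kind, in the IAO basis, at B3LYP-D3(BJ)/def2-SVP. How far along the path does this saddle point stand? The transition state is central in all four members. And how far have the two silicon-oxygen bonds come? On average the two forming and breaking bonds stand at 49% of their change in bond order at the transition state of the 3-pyridyl member, and on average the two forming and breaking bonds stand at 49% of their change in bond order at the transition state of the 2-furyl member. On average the two forming and breaking bonds stand at 48% of their change in bond order at the transition state of the 4-pyridyl member, and on average the two forming and breaking bonds stand at 47% of their change in bond order at the transition state of the 2-pyridyl member.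

How evenly do the bonds change? We read a synchronicity of 0.81 at the transition state of the 3-pyridyl member, a synchronicity of 0.81 at the transition state of the 4-pyridyl member and a synchronicity of 0.81 at the transition state of the 2-pyridyl member. Beside them stands a synchronicity of 0.84 at the transition state of the 2-furyl member.

Now one length, that of the new bond to silicon. The optimised structures show an O9-Si5 distance of 1.89 Å at the transition state of the 3-pyridyl member, an O9-Si5 distance of 1.89 Å at the transition state of the 4-pyridyl member and an O9-Si5 distance of 1.89 Å at the transition state of the 2-pyridyl member. The calculation adds an O9-Si5 distance of 1.90 Å at the transition state of the 2-furyl member.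

Last on the board comes the charge on the migrating atom. We find 0.85 e on Si5 at the transition state of the 3-pyridyl member, 0.85 e on Si5 at the transition state of the 4-pyridyl member and 0.85 e on Si5 at the transition state of the 2-pyridyl member. Next to these we write 0.84 e on Si5 at the transition state of the 2-furyl member.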